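Which bonds are made and broken in `C[C:2](=[O:4])[O:9][C@@H:1](C(=O)C(F)(F)F)[CH3:8]>>C[C:2]([OH:4])=[O:9].O=C(C(F)(F)F)[CH:1]=[CH2:8]`, and what barrier does the step carry?

As drawn, from left to right, this step is an ester pyrolysis (syn elimination of an acid from a carboxylic or carbonic ester).

The bond to be made is H8-O4; the bonds to be broken are H8-C8 and C1-O9. Three further bonds change their order: C8-C1 rises to a double bond, O9-C2 rises to a double bond, and C2-O4 drops to a single bond.

The reactant `C[C:2](=[O:4])[O:9][C@H:1]([CH3:8])C(=O)C(F)(F)F` is an acetate ester of a secondary alcohol. The acyl carbon C2 carries a methyl group, the carbonyl oxygen O4 and the ester oxygen O9, and O9 links C2 to C1. C1 is a stereocentre: it bears a hydrogen, the methyl carbon C8 and a ketone carbonyl whose carbon carries a trifluoromethyl group. H8 is one of the three hydrogens on C8. The atom that receives H8 is O4, the carbonyl oxygen of the ester group, and the atom that leaves C1 is the other oxygen, O9. At the saddle point the six reacting atoms H8, O4, C2, O9, C1 and C8 form a ring, and the ketone carbonyl is s-cis to the forming C8-C1 double bond.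

Two molecules come out of one. `C[C:2](=[O:9])[OH:4]` is acetic acid, with the new O4-H8 bond and with O9 now the carbonyl oxygen on C2. `[CH2:8]=[CH:1]C(=O)C(F)(F)F` has the new double bond C8-C1: C8 is a methylene end, and C1 bears its hydrogen and the ketone carbonyl. The ketone carbonyl and the trifluoromethyl group are untouched by the bond changes, and C1 is no longer a stereocentre.

Gas phase, electronic energies, barriers from the reactant at its lowest located minimum; the geometries come from B3LYP-D3(BJ)/def2-SVP. 54.4 kcal/mol at M06-2X/def2-TZVP, 52.0 kcal/mol at ωB97M-V/def2-TZVP: this step's barrier moves by -2.4 kcal/mol between the two. Over 48 steps of the class, computed alike, that change has a median of -2.4 kcal/mol; its middle eight tenths run from -2.8 kcal/mol to -1.7 kcal/mol: this step lies inside that span. The barrier at M06-2X/def2-TZVP with the class's median added came within 0.7 kcal/mol of the barrier at ωB97M-V/def2-TZVP in eight of ten or more of these steps: allow for as much on a next step of the class. On this step itself 54.4 kcal/mol with the median added gives 52.0 kcal/mol, 0.0 kcal/mol from the 52.0 kcal/mol at ωB97M-V/def2-TZVP: within that allowance.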